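Student: In `[H]/N=C(/C=C(C)C)NN`, how does the hydrazinyl nitrogen get from one end of the three-carbon unit to the other, and what does the trip cost?

Start with what the drawing shows. With labels the reactant is `[H]/N=[C:9](/[CH:7]=[C:3](C)C)[NH:5]N`. N5 carries one hydrogen and an amino group, and it is bonded to C9. C9 also has a double bond to an imine nitrogen that carries a hydrogen, and a single bond to C7. C7 bears one hydrogen and is doubly bonded to C3, which holds two methyl groups. In the product, `C[C:3](C)([CH:7]=[C:9]=N)[NH:5]N`, N5 sits on C3, which now has four single bonds, while C7, C9 and the imine nitrogen stand in a row of two cumulated double bonds. So N5-C3 forms and N5-C9 breaks. C3-C7 drops to a single bond, and C9-C7 rises to a double bond. No hydrogen moves. The reacting atoms N5, C9, C7 and C3 form a ring of four atoms at the transition state.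

A forecaster who saw only these structures reasoned as follows. It thought that N5 would have to turn its lone pair toward C3 while still attached to C9, and that the tight four-centred arrangement should make the barrier large. The forecaster judged the product to lie above the reactant in energy, since the conjugation around C9 and the substituted alkene would be given up for the cumulated unit. The forecaster concluded that the transition state should therefore be late. It pictured N5-C9 as largely broken there with N5-C3 only partly made, so the breaking was expected to come first. The forecaster argued that the methyl groups on C3 and the donor ability of N5 would keep the fragment from coming apart, so that the path should run through a single transition state in one continuous stage.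

Now walk along the computed path. Two conventions: energies are given in electronic energy at B3LYP-D3(BJ)/def2-SVP in the gas phase, unless something else is named, and a barrier is counted from the minimum at the reactant end of the path; and the bond orders are of Wiberg's kind, in the IAO basis.

Look at the reactant end, at where N5 stands between its two carbons: 1% into the stretch of the path in which the bonds change, the electronic energy at B3LYP-D3(BJ)/def2-SVP in the gas phase stands at 28.5 kcal/mol above the minimum at the reactant end of the path; N5-C3 is 2.62 Å long (bond order 0.02), N5-C9 is 1.45 Å long (1.00).

From there, keep your eye on the top of the profile. The calculation finds a barrier in electronic energy above the minimum at the reactant end of the path at B3LYP-D3(BJ)/def2-SVP in the gas phase that comes to 60.9 kcal/mol. On the same geometries, the second method yields a barrier in electronic energy above the minimum at the reactant end of the path at ωB97M-V/def2-TZVP//B3LYP-D3(BJ)/def2-SVP in the gas phase that comes to 60.8 kcal/mol. As for the height, the blind forecast of 44.0 kcal/mol for the barrier in electronic energy above the minimum at the reactant end of the path at B3LYP-D3(BJ)/def2-SVP in the gas phase came out 16.9 kcal/mol too low.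

Where along the bond changes does that top sit? The transition state lies at 43% of the stretch of the path in which the bonds change. The blind forecast that the transition state would be late does not hold: judged by how far the bond changes have come, the transition state is early.

Which of the two bonds to N5 is further on at that place? At the transition state, N5-C9 is less advanced than N5-C3. Now the sequence over the whole path. The blind forecast that N5-C9 would change before N5-C3 along the path does not hold: along the path N5-C9 lags behind N5-C3.

The marks that locate each change are these: N5-C3 is half changed at 43% of the stretch of the path in which the bonds change, whereas N5-C9 is half changed at 73% of that stretch. Concerning the form of the path, the blind forecast that the path would run in one stage does not hold: the path runs in two stages through a single transition state, with no minimum between them.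

Finally go to the product end and check again the two distances from N5: 99% into the stretch of the path in which the bonds change, the electronic energy at B3LYP-D3(BJ)/def2-SVP in the gas phase stands at 28.0 kcal/mol above the minimum at the reactant end of the path; N5-C3 is 1.48 Å long (bond order 0.95), N5-C9 is 2.26 Å long (0.09).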